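What has to be made and broken in the step `N#Cc1ccc(-c2cc[n:6][c:2]([N:4]=[N+:3]=[N-:8])c2)cc1>>N#Cc1ccc(-c2cc[n:6]3[c:2](c2)[n:4][n:3][n:8]3)cc1`, and what barrier does the calculation give it?

The step drawn here, read from left to right, is an azide-tetrazole ring closure.

One bond has to be made, N6-N8, and none has to be broken. C2-N4 gains double-bond character. N3-N8 stays in place and becomes a side of the new ring.

The reactant is a pyridine ring with two substituents. N6 is the ring nitrogen, and C2, its neighbour, carries the azide group through N4. The azide chain runs N4, N3, N8, with N8 at its free end. As drawn, N3 bears the formal positive charge and N8 the formal negative charge, while C2 and N4 are joined by a single bond. The atoms that have to meet, N6 and N8, are the two ends of a chain of five atoms: N6, C2, N4, N3, N8. Beyond the azide group, C2 bears its two ring neighbours, N6 and a carbon with one hydrogen. N6 has a second ring neighbour, also a carbon with one hydrogen. On the ring carbon para to N6 sits a benzene ring, which carries a cyano group para to the link between the two rings.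

The product has a new five-membered ring of N6, C2, N4, N3 and N8, four nitrogens and one carbon, which shares N6 and C2 with the six-membered ring. As drawn, the product is free of formal charges, and N6 now bears three ring bonds, to C2, N8 and its carbon neighbour.

Barriers from the reactant at its lowest located minimum, in electronic energy, in the gas phase, on geometries optimised at B3LYP-D3(BJ)/def2-SVP.

This step's barrier is 20.9 kcal/mol at B3LYP-D3(BJ)/def2-SVP and 20.7 kcal/mol at B3LYP-D3(BJ)/def2-TZVP: it moves by -0.2 kcal/mol.

The class's own record, 355 steps computed alike: a median move of -0.1 kcal/mol, eight of ten from -0.5 kcal/mol to +0.7 kcal/mol: this step lies inside that span.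

Between B3LYP-D3(BJ)/def2-SVP and B3LYP-D3(BJ)/def2-TZVP the class's median move is small, -0.1 kcal/mol: on a next step of this class computed alike it is the allowance that counts: 0.8 kcal/mol around the barrier at B3LYP-D3(BJ)/def2-SVP with the median added, as in eight of ten or more of these steps.

Held against this step: the sum, 20.8 kcal/mol, lies 0.1 kcal/mol from the barrier at B3LYP-D3(BJ)/def2-TZVP, 20.7 kcal/mol: inside the allowance.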